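A: Start with the ring in `COC(=O)O[C:2]1=[CH:3][C@@H:6](C)[N:9]=[N:7][CH2:1]1`. It has six atoms: C1, C2, C3, C6, N7 and N9. C6 bears a methyl group and one hydrogen, and it is a stereocentre. C1 is a methylene with two hydrogens.

B: And the neighbours of those two carbons?

A: C6 is bonded to N9 and C3, and C1 is bonded to N7 and C2. N7 and N9 share a double bond, and so do C2 and C3. C2 carries the methyl carbonate group through its oxygen, while C3 carries a hydrogen.

B: What does the drawn step do to that ring?

A: The whole step is `COC(=O)O[C:2]1=[CH:3][C@@H:6](C)[N:9]=[N:7][CH2:1]1>>COC(=O)O[C:2](/[CH:3]=[CH:6]\C)=[CH2:1].[N:9]#[N:7]`.

B: So the ring opens and the two nitrogens leave as one molecule. What remains?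

A: A chain of four carbons in the order C1, C2, C3, C6. C1 is now a methylene end, doubly bonded to C2, and C6 is doubly bonded to C3. The two double bonds are joined through C3-C2, so the organic product is a diene.

B: Which bonds break?

A: C6-N9 and C1-N7 break. No pair of atoms that was unbonded in the ring becomes bonded.

B: What about the substituents?

A: The methyl group stays on C6 and the carbonate stays on C2. None of the bonds inside the carbonate changes. C6 stops being a stereocentre. As drawn, the methyl group and C2 stand cis across C6-C3.

B: How high is the barrier to this loss of nitrogen?

A: Energies are electronic, at B3LYP-D3(BJ)/def2-SVP; the barrier is counted from the minimum at the reactant end of the path; each number in a solvent rests on single points at the gas-phase geometries and is set against the gas phase; 0.5 kcal/mol or less counts as about the same. The calculation finds a barrier of 12.8 kcal/mol in the gas phase.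

B: With the conductor-like model, acetonitrile raises the barrier by 1.5 kcal/mol; toluene raises it by 0.9 kcal/mol. With SMD, acetonitrile raises the barrier by 2.2 kcal/mol; toluene raises it by 1.3 kcal/mol.

A: For acetonitrile SMD leaves the barrier 0.7 kcal/mol above the conductor-like model's, the larger of the two gaps between the models.

B: Charges are IAO charges. The labelled atoms are the six ring atoms C1, C2, C3, C6, N7 and N9: C6-N9 and C1-N7 break, C6-C3 and C2-C1 rise to double bonds, C3-C2 drops to a single bond, and N7-N9 rises to a triple bond.

A: Signs aside, the labelled atoms bear about as much charge at the transition state as at the reactant end of the path. Take 100 steps computed alike whose labelled atoms bear about as much charge, signs aside, at the transition state: acetonitrile in the conductor-like model lowers the barrier in 51 of them, leaves it about the same in 33 and raises it in 16; this step is among the 16 with the higher barrier; in SMD acetonitrile raises this step's barrier.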